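The ring to keep in mind: at the saddle point of `Br[C:9]([CH:1]=[CH2:3])=[CH2:4].C[Si](C)(C)OC[CH:5]=[O:7]>>C[Si](C)(C)OC[C@@H:5]1[CH2:4][C:9](Br)=[CH:1][CH2:3][O:7]1` the reacting atoms form a ring of six atoms, running C3, C1, C9, C4, C5, O7 and back to C3. The transition state is exo.

Reading the structures: in `[CH2:3]=[CH:1][C:9](=[CH2:4])Br` the carbon chain runs C3, C1, C9, C4, with methylene ends at C3 and C4 and bromine on C9. In `C[Si](C)(C)OC[CH:5]=[O:7]` C5 is the aldehyde carbon, double-bonded to O7, and its other neighbour is a methylene carrying the oxygen of the trimethylsilyl ether. Two bonds form: C4-C5 forms and C3-O7 forms. C4-C9 drops to a single bond, C1-C3 drops to a single bond, C5-O7 drops to a single bond, and C9-C1 rises to a double bond. The product `C[Si](C)(C)OC[C@@H:5]1[CH2:4][C:9](Br)=[CH:1][CH2:3][O:7]1` is a six-membered ring with bromine on C9 and the silyl ether side chain on C5. The step drawn here, read from left to right, is a hetero-Diels-Alder reaction of a diene with a heterodienophile.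

The saddle point and the minima on both sides were optimised at B3LYP-D3(BJ)/def2-SVP, and each other level in these notes is a single point on those geometries. Open questions for my later self: how far does the barrier shift at each other level? How high is it at each level? What is the reaction energy at each level?

Unless something else is named, an energy here is an electronic energy at B3LYP-D3(BJ)/def2-SVP in the gas phase and a barrier is counted from the separated molecules.

Shifts go down ahead of the barriers. With functional and basis set both swapped, from B3LYP-D3(BJ)/def2-SVP to M06-2X/6-31G(d)//B3LYP-D3(BJ)/def2-SVP the barrier, counted from the separated molecules, rises by 2.6 kcal/mol; both barriers are in electronic energy in the gas phase. Keeping that functional and swapping its basis set, from B3LYP-D3(BJ)/def2-SVP to M06-2X/def2-TZVP//B3LYP-D3(BJ)/def2-SVP the barrier, counted from the separated molecules, rises by 6.2 kcal/mol; both barriers are in electronic energy in the gas phase. With that basis set kept and the functional swapped, from B3LYP-D3(BJ)/def2-SVP to PBE0-D3(BJ)/def2-TZVP//B3LYP-D3(BJ)/def2-SVP the barrier, counted from the separated molecules, rises by 1.1 kcal/mol; both barriers are in electronic energy in the gas phase. The basis set stays once more for the next functional, and from B3LYP-D3(BJ)/def2-SVP to ωB97M-V/def2-TZVP//B3LYP-D3(BJ)/def2-SVP the barrier, counted from the separated molecules, rises by 6.1 kcal/mol; both barriers are in electronic energy in the gas phase. One last functional on that basis set: from B3LYP-D3(BJ)/def2-SVP to ωB97X-D/def2-TZVP//B3LYP-D3(BJ)/def2-SVP the barrier, counted from the separated molecules, rises by 6.8 kcal/mol; both barriers are in electronic energy in the gas phase.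

Now the barriers themselves, in the same order of levels. In the calculation, the barrier in electronic energy above the separated molecules in the gas phase, always with the saddle point and the minima on both sides as optimised at B3LYP-D3(BJ)/def2-SVP, comes to 17.4 kcal/mol at B3LYP-D3(BJ)/def2-SVP, 20.0 kcal/mol at M06-2X/6-31G(d), 23.6 kcal/mol at M06-2X/def2-TZVP, 18.5 kcal/mol at PBE0-D3(BJ)/def2-TZVP, 23.5 kcal/mol at ωB97M-V/def2-TZVP and 24.2 kcal/mol at ωB97X-D/def2-TZVP.

Now the reaction energies, again in that order. The opening entry is a -30.4 kcal/mol reaction energy in electronic energy between the separate, relaxed molecules of the two sides at B3LYP-D3(BJ)/def2-SVP in the gas phase. Next comes a -36.7 kcal/mol reaction energy in electronic energy between the separate, relaxed molecules of the two sides at M06-2X/6-31G(d)//B3LYP-D3(BJ)/def2-SVP in the gas phase. The calculation continues with a -30.8 kcal/mol reaction energy in electronic energy between the separate, relaxed molecules of the two sides at M06-2X/def2-TZVP//B3LYP-D3(BJ)/def2-SVP in the gas phase. After that stands a -33.4 kcal/mol reaction energy in electronic energy between the separate, relaxed molecules of the two sides at PBE0-D3(BJ)/def2-TZVP//B3LYP-D3(BJ)/def2-SVP in the gas phase. The last two entries are a -30.3 kcal/mol reaction energy in electronic energy between the separate, relaxed molecules of the two sides at ωB97M-V/def2-TZVP//B3LYP-D3(BJ)/def2-SVP in the gas phase and a -29.7 kcal/mol reaction energy in electronic energy between the separate, relaxed molecules of the two sides at ωB97X-D/def2-TZVP//B3LYP-D3(BJ)/def2-SVP in the gas phase.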